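Groups on the reacting atoms, straight from the drawing: `COC(=O)[N-:9][N+:5](C)=[CH2:8].CN(C)[CH:1]=[CH2:3]>>COC(=O)[N:9]1[N:5](C)[CH2:8][CH2:3][C@@H:1]1N(C)C`.

As drawn, from left to right, this step is a 1,3-dipolar cycloaddition of an azomethine imine to an alkene.

The azomethine imine is `COC(=O)[N-:9][N+:5](C)=[CH2:8]`: N9 carries the formal negative charge and a methoxycarbonyl group, N5 carries the formal positive charge and a methyl group, and C8 is an unsubstituted methylene end, double-bonded to N5. The alkene is `CN(C)[CH:1]=[CH2:3]`: C1 holds a dimethylamino group and one hydrogen, and C3 is its methylene end. The left side has two molecules and the right side has one, `COC(=O)[N:9]1[N:5](C)[CH2:8][CH2:3][C@@H:1]1N(C)C`.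

Two bonds are new on the product side. C8-C3 forms between the two methylene ends, and N9-C1 forms between the negatively charged nitrogen and the carbon bearing the dimethylamino group. C8-N5 drops to a single bond, and C3-C1 drops to a single bond. The drawing shows no bond that breaks outright. N9 and N5 have lost their formal charges and are neutral in the product.

The product contains a saturated five-membered ring with two adjacent nitrogens. C1 is a stereocentre there, drawn with a defined configuration. The dimethylamino group on C1 and the methoxycarbonyl group on N9 now stand on neighbouring ring atoms.

Both reaction energies are taken between the separate, relaxed molecules of the two sides, the reactant side's energy being taken off the product side's; energies, geometries and harmonic frequencies alike come from B3LYP-D3(BJ)/def2-SVP, gas phase; in this class two molecules become one; 298.15 K, every species an ideal gas at 1 atm. The electronic reaction energy of this step, -44.8 kcal/mol, becomes -26.5 kcal/mol in free energy: the correction amounts to +18.3 kcal/mol. By itself the entropy term is +14.9 kcal/mol: of two molecules' translation and rotation only one molecule's is left in the product; zero-point energy and thermal enthalpy make up the other +3.4 kcal/mol of the correction. Whatever the class, over 22,021 computed steps in which two molecules become one, the largest with 28 non-hydrogen atoms, the median correction is +18.1 kcal/mol, four in five from +16.1 kcal/mol to +19.7 kcal/mol; a step of an unknown class can go by this: add 18.1 kcal/mol to its electronic reaction energy, give or take 2.0 kcal/mol. That count is mostly of cycloadditions, though, and a whole class of any kind can lie outside its margin, often at about 15 kcal/mol. In this one class 238 steps are counted: median correction +18.7 kcal/mol, four fifths of them between +17.7 kcal/mol and +19.7 kcal/mol; this step lies inside that range. To estimate the reaction energy in free energy of a further step of this class, add 18.7 kcal/mol to its electronic reaction energy and allow 1.0 kcal/mol, as far as that range reaches from the median; both margins are on the correction between the two kinds of energy, neither on the level's own error. This step by the coarser rule: -26.7 kcal/mol, against -26.5 kcal/mol from the calculation, a gap of 0.2 kcal/mol, inside that rule's margin of 2.0 kcal/mol. With the class known, -44.8 kcal/mol plus 18.7 kcal/mol comes to -26.1 kcal/mol, which leaves 0.4 kcal/mol to the computed -26.5 kcal/mol, inside the class's margin of 1.0 kcal/mol; of the two the rule by the count of molecules lands nearer.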